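The question is how the four paths by which `C=C/C=C/C` and `O=CCc1ncco1` can join into a six-membered ring compare in their barriers, and what goes along with those barriers.

In the diene `C/[CH:8]=[CH:4]/[CH:3]=[CH2:5]`, a methyl group sits on C8, which is double-bonded to C4; C4 is joined to C3, and C3 is double-bonded to the unsubstituted methylene end C5. In the aldehyde `c1coc(C[CH:6]=[O:1])n1`, C6 is double-bonded to O1 and carries one hydrogen and an oxazolylmethyl group.

There are two ways to bring these ends together. In the meta paths C5-C6 and C8-O1 form, as in `C/[CH:8]=[CH:4]/[CH:3]=[CH2:5].c1coc(C[CH:6]=[O:1])n1>>C[C@@H:8]1[CH:4]=[CH:3][CH2:5][C@H:6](Cc2ncco2)[O:1]1`. In the ortho paths C8-C6 and C5-O1 form, as in `C/[CH:8]=[CH:4]/[CH:3]=[CH2:5].c1coc(C[CH:6]=[O:1])n1>>C[C@H:8]1[CH:4]=[CH:3][CH2:5][O:1][C@H:6]1Cc1ncco1`. On each path C3-C4 rises to a double bond, while C6-O1, C3-C5 and C4-C8 drop to single bonds. Each way comes in an endo and an exo form with the same bonds, and the products are `C[C@@H]1C=CC[C@H](Cc2ncco2)O1` (endo meta), `C[C@H]1C=CCO[C@H]1Cc1ncco1` (endo ortho), `C[C@H]1C=CCO[C@@H]1Cc1ncco1` (exo ortho) and `C[C@H]1C=CC[C@H](Cc2ncco2)O1` (exo meta).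

The forecaster reasoned that the methyl group would push electron density toward C5 and make it the more nucleophilic diene end. It thought that C6 would be the electrophilic end of the carbonyl. The forecaster argued that the meta paths would pair exactly these two atoms and leave O1 to bond to C8. It reasoned that the ortho paths would be electronically mismatched and would place the methyl group beside the oxazolylmethyl group. The forecaster expected that both meta paths would lie below both ortho paths. The forecaster expected that the endo meta path would lie slightly below the exo meta path because the flat oxazole ring would rest against the developing pi system. It judged that the ortho pair would reverse this because the endo arrangement would bring the group on C6 against the methyl on C8.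

The setting, unless another is named: electronic energy, ωB97M-V/def2-TZVP//B3LYP-D3(BJ)/def2-SVP, the gas phase, with a barrier measured from the separated molecules. For the barriers themselves, the blind forecast that the barriers would rise in the order the endo meta path, the exo meta path, the exo ortho path and the endo ortho path does not hold: in rising order of the barrier in electronic energy above the separated molecules at ωB97M-V/def2-TZVP//B3LYP-D3(BJ)/def2-SVP in the gas phase: the endo meta path, 19.1 kcal/mol; the exo meta path, 20.3 kcal/mol; the endo ortho path, 22.9 kcal/mol; the exo ortho path, 25.2 kcal/mol.

The endo meta path is favoured over the exo meta path, of the paths computed. In the calculation, the barrier in electronic energy above the separated molecules at ωB97M-V/def2-TZVP//B3LYP-D3(BJ)/def2-SVP in the gas phase of the exo meta path lies 1.2 kcal/mol above that of the endo meta path. Across the fork on the endo side, the barrier in electronic energy above the separated molecules at ωB97M-V/def2-TZVP//B3LYP-D3(BJ)/def2-SVP in the gas phase of the endo meta path lies 3.8 kcal/mol below that of the endo ortho path. The series covers a range of 6.1 kcal/mol between the lowest and the highest value of the barrier in electronic energy above the separated molecules at ωB97M-V/def2-TZVP//B3LYP-D3(BJ)/def2-SVP in the gas phase in the series.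

By bond order is meant the Wiberg bond order in the IAO basis, by charge the IAO charge, at B3LYP-D3(BJ)/def2-SVP. The reacting atoms form a ring of six atoms at each transition state, and the transition state is central in all four paths. The endo meta saddle point shows 1.98 Å for C5-C6 and 2.11 Å for C8-O1 at the transition state of the endo meta path, and at the transition state of the endo meta path, C8-O1 is less advanced than C5-C6. The optimised endo ortho structure has 2.04 Å for C8-C6 and 2.00 Å for C5-O1 at the transition state of the endo ortho path. Its exo ortho counterpart has 2.08 Å for C8-C6 and 2.00 Å for C5-O1 at the transition state of the exo ortho path. The exo meta structure has 2.02 Å for C5-C6 and 2.09 Å for C8-O1 at the transition state of the exo meta path.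

At the diene ends, the endo meta path has C5 with a charge of -0.29 e at the transition state of the endo meta path and C8 with a charge of 0.03 e. The endo ortho path has C8 with a charge of -0.13 e at the transition state of the endo ortho path and C5 with a charge of -0.13 e.

For the four products, in rising order of the reaction energy in electronic energy between the separate, relaxed molecules of the two sides at ωB97M-V/def2-TZVP//B3LYP-D3(BJ)/def2-SVP in the gas phase: the endo meta path, -30.3 kcal/mol, and the exo meta path, -29.8 kcal/mol, about the same; the endo ortho path, -28.0 kcal/mol, and the exo ortho path, -27.4 kcal/mol, about the same. Does the reaction energy go along with the barrier here? Among the four paths, in every pair that differs in both, the lower barrier in electronic energy above the separated molecules at ωB97M-V/def2-TZVP//B3LYP-D3(BJ)/def2-SVP in the gas phase goes with the lower reaction energy between the separate, relaxed molecules of the two sides; in two further pairs the barrier differs though the reaction energy does not. Turning to the oxygen of the carbonyl, in rising order of the charge on O1 at the transition state: the endo meta path, -0.48 e, and the exo meta path, -0.48 e, about the same; the endo ortho path, -0.44 e, and the exo ortho path, -0.44 e, about the same. Does that charge go along with the barrier? Among the four paths, in every pair that differs in both, the lower barrier in electronic energy above the separated molecules at ωB97M-V/def2-TZVP//B3LYP-D3(BJ)/def2-SVP in the gas phase goes with the more negative charge on O1 at the transition state; in two further pairs the barrier differs though that charge does not.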